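Look first at what hangs on the reacting carbons in the drawing: `Fc1cccc([C@@H:8]([CH2:4][CH:1]=[CH2:3])[CH:9]=[CH2:2])c1>>Fc1cccc(/[CH:8]=[CH:9]\[CH2:2][CH2:3][CH:1]=[CH2:4])c1`

C8 is the busy centre. It bears the fluorinated aryl ring and one hydrogen, and both arms of the molecule start there. One arm is a vinyl group made of C9 and its terminal carbon C2. The other arm is an allyl group, with C4 as the methylene on C8, C1 next along and C3 at the end. The fluorine stands meta on the ring and is joined to no reacting atom. Count along the chain from one end to the other and you pass C2, C9, C8, C4, C1 and C3, six carbons with a double bond at each end. The two terminal carbons C3 and C2 are the ones that must meet.

The bookkeeping can be read straight from the two sides. C3-C2 forms and C4-C8 breaks. C1-C4 rises to a double bond. C8-C9 rises to a double bond. C3-C1 drops to a single bond. C9-C2 drops to a single bond. The aryl ring ends up on the C8-C9 double bond, and the other double bond sits at the far end of the new chain. At the transition state the six reacting atoms form a ring, and its shape is a boat.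

As drawn, from left to right, this step is a Cope rearrangement.

Before any numbers, here is what the structures suggested. The forecaster pictured one concerted event with a single transition state and no intermediate. The forecaster reasoned that the boat would bring the central carbons of the two allyl fragments close and force their pi orbitals into an unfavourable contact. The aryl group on C8 should help, since radical character at C8 would spread into the ring. The forecaster assumed that this help would act mainly on the breaking bond, so it expected the cleavage of C4-C8 to run slightly ahead of the closure of C3-C2. The forecaster reasoned that the gain from a conjugated double bond would be partly offset by the cis geometry of the product, and it expected a transition state roughly midway along the path. The forecaster judged that the cost of the boat minus the help from the ring would set the height of the barrier.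

Now for the path itself. From here on, energies are given in electronic energy at B3LYP-D3(BJ)/def2-SVP in the gas phase, unless something else is named, and a barrier is counted from the minimum at the reactant end of the path. For the strength of the bonds, the bond orders are of Wiberg's kind, in the IAO basis.

The pair to watch is the new bond between the two terminal carbons and the old bond at C8, and the place to start is near the crest of the energy profile. 50% into the stretch of the path in which the bonds change, the electronic energy at B3LYP-D3(BJ)/def2-SVP in the gas phase stands at 37.4 kcal/mol above the minimum at the reactant end of the path; C3-C2 is 2.36 Å long (bond order 0.30), C4-C8 is 2.30 Å long (0.37).

Where does the transition state lie? The transition state lies at 51% of the stretch of the path in which the bonds change. As to its position, the blind forecast that the transition state would be central holds: judged by how far the bond changes have come, the transition state is central.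

How high is that crest? The calculation gives a 37.4 kcal/mol barrier in electronic energy above the minimum at the reactant end of the path at B3LYP-D3(BJ)/def2-SVP in the gas phase. Beside that figure stands a 46.8 kcal/mol barrier in electronic energy above the minimum at the reactant end of the path at ωB97M-V/def2-TZVP//B3LYP-D3(BJ)/def2-SVP in the gas phase. The blind forecast of 37.0 kcal/mol for the barrier in electronic energy above the minimum at the reactant end of the path at B3LYP-D3(BJ)/def2-SVP in the gas phase was 0.4 kcal/mol too low, which counts as a hit.

Do the two bonds change together or one after the other? C4-C8 is half changed at 41% of the stretch of the path in which the bonds change, and C3-C2 is half changed at 62% of that stretch. At the transition state, C3-C2 is less advanced than C4-C8. As for the sequence, the blind forecast that C4-C8 would change before C3-C2 along the path holds: along the path C4-C8 changes before C3-C2. Taking the whole course of the step, the forecast that the path would run in one stage holds: the path has a single stage.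

The next place to look is beyond the crest, with the same pair of bonds read once more. 74% into the stretch of the path in which the bonds change, the electronic energy at B3LYP-D3(BJ)/def2-SVP in the gas phase stands at 30.7 kcal/mol above the minimum at the reactant end of the path; C3-C2 is 2.04 Å long (bond order 0.66), C4-C8 is 2.54 Å long (0.11). The point at 74% of that stretch is not the path's end: its energy stands 33.2 kcal/mol above the minimum at the product end of the path. The step has a reaction energy of -2.5 kcal/mol in electronic energy between the minima at the two ends of the path at B3LYP-D3(BJ)/def2-SVP in the gas phase.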